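The structures of `[C@@H]1(OC(C)=O)C[C@@H]2C[C@H]1[N:3](C2)Cc1ccccc1.C[CH2:8][Br:2]>>CC(=O)O[C@@H]1C[C@@H]2C[C@H]1[N@+:3](Cc1ccccc1)([CH2:8]C)C2.[Br-:2]` put a benzyl group and two ring carbons of the bicyclic frame on N3, and one of these ring carbons is bonded to the ring carbon that bears the acetate ester group. C8 is a methylene carbon with a methyl group and Br2 on it. As drawn, the step is a displacement of halide from an alkyl halide by a tertiary amine. Between the two sides N3-C8 forms and C8-Br2 breaks; in the product N3 bears a positive formal charge and four carbon substituents, and bromide stands as a separate ion. How high is the barrier of this step? Does the answer change with the kind of energy, and with the place from which the count begins?

Energies here carry one convention: barriers count from the separate molecules, as gas-phase electronic energy, unless said otherwise. A neural network potential named OrbMol v2 yielded energies and geometries. The calculation gives the step a barrier that comes to 25.5 kcal/mol above the isolated molecules, in electronic energy. The next kind of energy in hand is free energy. The treatment of low modes after Grimme gives each vibration an entropy between that of a harmonic oscillator and that of a free rotor, closer to the rotor the softer the vibration, and leaves zero-point energy and enthalpy harmonic. On that footing the same saddle point carries a barrier that comes to 41.0 kcal/mol above the separate molecules, in free energy (1 atm, 298 K, low modes after Grimme). Free energy instead of electronic energy lifts the barrier measured from the separate molecules by 15.5 kcal/mol. The path started from one starting conformer.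

From where is the barrier counted? Two partners offer two places for the count: the molecules apart, or the pair that they form. Counting from the partners' complex instead of the isolated molecules adds 4.4 kcal/mol to the electronic barrier. The saddle point then stands at a barrier that comes to 29.9 kcal/mol above the complex of both partners, in electronic energy. Its counterpart in the other kind of energy is a barrier that comes to 33.0 kcal/mol above the complex of both partners, in free energy. The potential was built to copy ωB97M-V with def2-TZVPD.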